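`CC(C)C[N+:9](=[CH2:10])[CH-:5]/[CH:6]=[CH:4]\[CH3:7]`

The bonds to be made and broken are H7-C10 and H7-C7, in the reaction `CC(C)C[N+:9](=[CH2:10])[CH-:5]/[CH:6]=[CH:4]\[CH3:7]>>CC(C)C[N:9]([CH3:10])/[CH:5]=[CH:6]\[CH:4]=[CH2:7]`. The step drawn here, read from left to right, is a [1,6] shift of hydrogen from a methyl group, cis to the dipole on the far carbon of the vinyl group, to the methylene end of a vinyl azomethine ylide, giving an N-methyl-1-aminodiene. The reactant is uncharged overall and bears a formal positive charge on N9 and a formal negative charge on C5. N9 carries three carbon substituents: C10, a methylene carbon joined to it by a double bond; C5, a carbon with one hydrogen; and an isobutyl group. C5 is joined by a single bond to C6, C6 is doubly bonded to C4, and C4 holds the methyl carbon C7, of which H7 is one of three hydrogens. The product has no formal charges; its N9 has three single bonds, to the methyl carbon C10, to C5 and to the isobutyl group. H7-C10 is the new bond and H7-C7 is lost, as H7 passes from C7 to C10. N9-C10 drops to a single bond, C6-C5 rises to a double bond, C4-C6 drops to a single bond and C7-C4 rises to a double bond. C7 is now a methylene end with two hydrogens, and the double bond C6-C5 carries N9 and C4 cis, as drawn. The geometries come from B3LYP-D3(BJ)/def2-SVP and stay the same at both levels; a reaction energy is the difference between the reactant and the product, each at its lowest located minimum; all energies are electronic energies in the gas phase. The reaction energy of this step is -23.7 kcal/mol at M06-2X/def2-TZVP, -25.3 kcal/mol at ωB97M-V/def2-TZVP: a shift of -1.6 kcal/mol. In this class, with 127 steps counted, the shift has a median of -1.7 kcal/mol, eight of ten from -2.6 kcal/mol to -1.0 kcal/mol; not among those counted, this step lies inside that span. On a further step of the class, the estimate of the reaction energy at ωB97M-V/def2-TZVP is the value at M06-2X/def2-TZVP less 1.7 kcal/mol, usually to within 0.9 kcal/mol, as far as that span reaches from the median; that margin is on the change of level alone; a margin of more than half the median (0.9 kcal/mol on 1.7 kcal/mol) leaves the sign of the shift settled in eight cases of ten and its size open between -2.6 kcal/mol and -1.0 kcal/mol: what carries over is which way, not how far. For this step the rule yields -23.7 kcal/mol less 1.7 kcal/mol, that is -25.4 kcal/mol; the value computed at ωB97M-V/def2-TZVP is -25.3 kcal/mol; the two values lie 0.1 kcal/mol apart, inside the margin; taken over unchanged, the value at M06-2X/def2-TZVP would lie 1.6 kcal/mol from the one at ωB97M-V/def2-TZVP.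

How often such an estimate holds was counted on some computed cases of the class; for further cases it may hold less often.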